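`Clc1ccc([C:2]#[N+:1][S-:7])cc1.C[C:4]#[C:5]CO`

Two bonds form in this step, C2-C5 and S7-C4, and none breaks, as you can read from the labels in `Clc1ccc([C:2]#[N+:1][S-:7])cc1.C[C:4]#[C:5]CO>>C[c:4]1[s:7][n:1][c:2](-c2ccc(Cl)cc2)[c:5]1CO`. The step drawn here, read from left to right, is a 1,3-dipolar cycloaddition of a nitrile sulfide to an alkyne.

What do you have on the left? Take the nitrile sulfide `[S-:7][N+:1]#[C:2]c1ccc(Cl)cc1` as drawn. C2 is tied to N1 by a triple bond, and N1 carries one sulfur atom, S7. The formal charges stand on these two atoms: plus on N1, minus on S7. Sulfur has no other neighbour. C2 bears a six-membered aromatic carbon ring with a chlorine atom at the position opposite C2, and that chlorine takes no part in the step.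

Now the alkyne `C[C:4]#[C:5]CO`, a chain of four carbons. C4 and C5 are the two carbons of its triple bond. C4 bears a methyl group, and C5 bears a hydroxymethyl group, whose oxygen also takes no part.

Which end goes to which? You join C2 to C5, the carbon with the hydroxymethyl group, and S7 to C4, the carbon with the methyl group. What about the triple bonds? C2-N1 and C5-C4 both survive: each is drawn as a triple bond on the left and as a bond of the ring on the right.

What is new on the right is a neutral five-membered ring, closed through S7, N1, C2, C5 and C4, with the formal charges gone.

Electronic energies in the gas phase, barriers from the separated molecules; both levels on geometries from B3LYP-D3(BJ)/def2-SVP. At B3LYP/def2-SVP this step's barrier is 18.2 kcal/mol, at B3LYP-D3(BJ)/def2-SVP 8.9 kcal/mol: a move by -9.3 kcal/mol. In its class, 298 steps computed alike, the same change comes to -8.1 kcal/mol in the median and to between -10.0 kcal/mol and -6.1 kcal/mol in eight of ten: this step lies inside that span. What to allow for on a next step of this class computed alike: 2.0 kcal/mol around the barrier at B3LYP/def2-SVP with the class's median added, as in eight of ten or more of these steps. Tried on this step: 10.1 kcal/mol expected, 8.9 kcal/mol found at B3LYP-D3(BJ)/def2-SVP: off by 1.2 kcal/mol, inside the allowance.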